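`C=CC[N+:7](=[CH2:2])[O-:1].C/[CH:8]=[CH:3]/C(F)(F)F>>C=CC[N:7]1[CH2:2][C@H:3](C(F)(F)F)[C@@H:8](C)[O:1]1`

`C=CC[N+:7](=[CH2:2])[O-:1].CO/[CH:3]=[CH:8]/C>>C=CC[N:7]1[CH2:2][C@H:3](OC)[C@@H:8](C)[O:1]1`

The two reactions shown share their class: either one, taken from left to right as drawn, is a 1,3-dipolar cycloaddition of a nitrone to an alkene.

Both reactions have the same nitrone on the left-hand side: C2 is doubly bonded to N7, N7 carries an allyl group and a formal positive charge, and O1 carries a formal negative charge. The second molecule on that side is in each case an alkene with a double bond between C3 and C8, and C8 bears a methyl group. The right-hand side of each reaction is a single molecule with a saturated ring of five atoms, running N7, C2, C3, C8, O1 and back to N7, and it has no formal charges. Two bonds form in both reactions: C2-C3 and O1-C8. C2-N7 drops to a single bond, and C3-C8 drops to a single bond. The one group changed is the substituent on C3. In the trifluoromethyl member it is a trifluoromethyl group, joined to C3 through its carbon; in the methoxy member it is a methoxy group, joined to C3 through its oxygen. On the left-hand side this group stands on C3, an alkene carbon whose bonds change, next to C8; on the right-hand side it stands on the same atom, now a ring carbon between C2 and C8.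

Reaction energies are ranked with their signs, the more negative being the lower, and not ranked at 1.0 kcal/mol or less apart; both reaction energies are defined alike: the difference between the separate, relaxed molecules of the two sides, with the left-hand side subtracted; in the solvent model no structure is relaxed again: reactants and products stand as optimised in the gas phase; what is compared throughout is the electronic reaction energy at B3LYP-D3(BJ)/def2-SVP. In the gas phase, -35.6 kcal/mol is computed as the reaction energy of the trifluoromethyl member, -30.4 kcal/mol as that of the methoxy member; the difference comes to 5.2 kcal/mol, and the lower value belongs to the trifluoromethyl member. In a conductor-like polarizable continuum model of acetonitrile the reaction energy of the trifluoromethyl member is -31.6 kcal/mol and that of the methoxy member -27.2 kcal/mol; the trifluoromethyl member's reaction energy is the lower of the two, by 4.4 kcal/mol. Subtracting the trifluoromethyl member's reaction energy from the methoxy member's gives the energy of a formal exchange: the methoxy member's reaction forwards, the trifluoromethyl member's backwards. Between the gas phase and the conductor-like model of acetonitrile the shifts in reaction energy are +4.0 kcal/mol for the trifluoromethyl member, +3.2 kcal/mol for the methoxy member: the difference goes from +5.2 kcal/mol to +4.4 kcal/mol, a change of 0.8 kcal/mol. The count for this class covers 286 pairs built from 353 reactions: one reaction energy shifts by 3.9 kcal/mol and a pair's difference by 0.7 kcal/mol (median sizes); in eight pairs out of ten the difference changes by 1.4 kcal/mol at most; a lower member is named in the gas phase in 195 pairs; in the conductor-like model of acetonitrile that member stays lower in 161, gives way in none, and the call is too close in 34; this pair was itself counted. Given a further pair from this class, take the difference as it stands in the gas phase and use that value in the conductor-like model of acetonitrile: eight pairs out of ten stay within 1.4 kcal/mol; the lower member stays the lower in 161 of 195 pairs that can be ranked; one reaction energy alone shifts by 3.9 kcal/mol in the median, at least double the 0.7 kcal/mol of a difference; the accuracy of the continuum model is not what these counts test. For this pair the rule is off by 0.8 kcal/mol, a miss within the 1.4 kcal/mol that covers eight pairs in ten; and the trifluoromethyl member keeps the lower reaction energy from the gas phase to the conductor-like model of acetonitrile.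

How often such an estimate holds was counted on some computed cases of the class; for further cases it may hold less often.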